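For the step `C[S@@:7](=[O:8])[C:2]1(c2ccc(C#N)cc2)CC[CH2:5]1>>C[S:7][OH:8].N#Cc1ccc([C:2]2=[CH:5]CC2)cc1`, what are the barrier and the reaction energy at each level of theory applied to its saddle point and to the minima on both sides?

H5-O8 has to form, while H5-C5 and C2-S7 have to break. In the reactant, S7 carries a methyl group and O8, and it is bonded to C2. C2 belongs to a four-membered carbon ring and also bears a benzene ring with a cyano group para to C2. C5, a neighbour of C2 in the four-membered ring, carries H5. H5 ends on O8, and the sulfur fragment leaves with the methyl group still attached. With C2-S7 and H5-C5 broken, C5-C2 rises to a double bond, and S7-O8 drops to a single bond. The four-membered ring stays closed in the alkene product. As drawn, from left to right, this step is a sulfoxide syn elimination.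

Three questions are open. How high does the saddle point of this step lie? What is the energy gap between the two sides of the step? How far does each of these numbers differ from one level of theory to the next?

The saddle point and the minima on both sides were optimised at B3LYP-D3(BJ)/def2-SVP, the geometry's own level. Every other level here is a single point on those optimised structures. Unless something else is named, barriers are counted from the reactant at its lowest located minimum and given in electronic energy, in the gas phase, at B3LYP-D3(BJ)/def2-SVP. For the passage through the saddle point, the calculation gives a 21.7 kcal/mol barrier in electronic energy above the reactant at its lowest located minimum at B3LYP-D3(BJ)/def2-SVP in the gas phase. Between the reactant on one side and the two products on the other stands a reaction energy of 14.4 kcal/mol in electronic energy between the separate, relaxed molecules of the two sides at B3LYP-D3(BJ)/def2-SVP in the gas phase.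

The two remaining levels share one functional and differ in basis set, and they can be taken one after the other. The next in line is ωB97X-D/6-311+G(d,p). Its single points on the saddle point and the minima return a 30.8 kcal/mol barrier in electronic energy above the reactant at its lowest located minimum at ωB97X-D/6-311+G(d,p)//B3LYP-D3(BJ)/def2-SVP in the gas phase. For the two sides of the step, the same single points yield a reaction energy of 14.0 kcal/mol in electronic energy between the separate, relaxed molecules of the two sides at ωB97X-D/6-311+G(d,p)//B3LYP-D3(BJ)/def2-SVP in the gas phase. How large is the shift against the geometry's own level? With B3LYP-D3(BJ)/def2-SVP as the reference, ωB97X-D/6-311+G(d,p)//B3LYP-D3(BJ)/def2-SVP gives a barrier, counted from the reactant at its lowest located minimum, that is 9.1 kcal/mol higher, in electronic energy in the gas phase.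

Now the other basis set, in ωB97X-D/def2-TZVP. Here the saddle point stands at a 35.7 kcal/mol barrier in electronic energy above the reactant at its lowest located minimum at ωB97X-D/def2-TZVP//B3LYP-D3(BJ)/def2-SVP in the gas phase. The two sides of the step are separated by a reaction energy of 20.5 kcal/mol in electronic energy between the separate, relaxed molecules of the two sides at ωB97X-D/def2-TZVP//B3LYP-D3(BJ)/def2-SVP in the gas phase. The same question about the shift applies once again. With B3LYP-D3(BJ)/def2-SVP as the reference, ωB97X-D/def2-TZVP//B3LYP-D3(BJ)/def2-SVP gives a barrier, counted from the reactant at its lowest located minimum, that is 14.0 kcal/mol higher, in electronic energy in the gas phase.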